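`[Ni:4]([CH2:5][CH2:3]c1cc2c(c(c(C)[nH]c2cc1OC)C)=O)([Br:2])<-[P:1](C1CCCCC1)(C1CCCCC1)C1CCCCC1`

The quinolone core comes through this step untouched, with its ring nitrogen-hydrogen, its ring carbonyl, its methoxy group and its methyl groups all in place, and the cyclohexyl rings on P1 stay as they are too. The change is confined to the chain that joins the core to the metal, where C3 carries the ring and C5 is bonded to Ni4. Here is the step: `[Ni:4]([CH2:5][CH2:3]c1cc2c(c(c(C)[nH]c2cc1OC)C)=O)([Br:2])<-[P:1](C1CCCCC1)(C1CCCCC1)C1CCCCC1>>[NiH:4]<-1([Br:2])(<-[CH:3](=[CH2:5]1)c1c(cc2c(c(c(c([nH]2)C)C)=O)c1)OC)<-[P:1](C1CCCCC1)(C1CCCCC1)C1CCCCC1`. What happens here is the loss of a beta hydrogen from a nickel alkyl to the metal. One reading note helps with the picture. Arrows mark ligand atoms that lend electrons to the metal, and arrows from neighbouring carbons stand together for one side-on hold. The origin of both energies and geometries is OrbMol v2 (a neural network potential). At the start Ni4 carries tricyclohexylphosphine and bromide. As drawn, Ni4-H3 forms while C3-H3 breaks; C3 joins Ni4 as part of the bound alkene. Though it is not drawn, at the start H3 and C3 are already held by Ni4, an agostic contact.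

The forecaster had the structures, the type of step, the method and a remark on the start, but no number. The forecaster read the start as a species already held, with H3 leaning on Ni4 and C3 sitting near, and took much of the approach work as paid for. It reasoned that all that remained was to stretch C3-H3 further and pass the hydrogen fully to the metal while C3 and C5 became a side-on alkene, and it expected a small barrier from an electron-poor nickel, which holds such a hydrogen strongly. The benzylic position of C3 was taken to weaken C3-H3 and to let the growing double bond conjugate with the aromatic ring, lowering the saddle point somewhat. The methoxy group was counted as a minor influence, with perhaps a little crowding in the rotation, and the remote quinolone part was expected to matter little. The forecaster judged that the bulky phosphine kept the metal low-coordinate, which helped, and that bromide made a weak partner opposite the forming hydride, which suited a strong metal-hydrogen bond. The saddle was placed fairly late in the hydrogen transfer, the agostic start already having a short metal-hydrogen contact.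

Now the calculated structures, beginning with the carbons on the metal. At the outset Ni4-C3 is 2.10 Å. At the outset Ni4-C5 is 1.89 Å, at the top 2.01 Å. C3-H3 is 1.24 Å at the outset. Ni4-H3 is 1.57 Å at the outset, 1.43 Å at the top and 1.43 Å at the finish. On Ni4-H3 in the transition state the forecaster named 1.47 Å, which is 0.04 Å too long. The saddle-point length of C3-H3 is left out, as the method fixes it less well. The carbon pair and the ligands complete the structural story. C5-C3 comes to 1.40 Å at the top, against 1.47 Å at the outset and 1.36 Å at the finish. At the top Ni4-P1 is 2.18 Å; it is 2.25 Å at the outset and 2.14 Å at the finish. Ni4-Br2 goes from 2.31 Å at the outset to 2.36 Å at the top and to 2.39 Å at the finish. On Ni4, C5 lies opposite P1 at the start and the former H3 opposite Br2 at the end, and no rearranged form was examined.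

OrbMol v2 aims to copy ωB97M-V/def2-TZVPD, and a small network trained at this level on similar steps corrected the electronic energies. The complex was taken as a singlet throughout. Counting starts at the starting form, in gas-phase electronic energy. The step passes over a saddle point 1.4 kcal/mol above the start. One starting conformer stands behind the barrier. For the barrier the guess stood at 6.0 kcal/mol, 4.6 kcal/mol too high. The end minus the start is 0.2 kcal/mol, too little to call one the lower. Keep the following caveats beside those figures when you use them. In one direction, forward or back, the barrier is near the method's error. Zero-point energy is missing from the electronic energies, while a hydrogen moves in this step. The reverse barrier stays below one kcal/mol once zero-point energy is added.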